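Which bonds have to be made and broken, label by label, in `[NH:9]=[CH2:5].N[C:3](=O)[OH:6]>>N[C:3](=O)[NH:9][CH2:5][OH:6]`?

In this step a carbon-nitrogen bond forms, a carbon-oxygen bond forms, a carbon-oxygen bond breaks and a carbon-nitrogen double bond becomes a single bond; the steps of its class, steps that start from two molecules, taken from a public data set and computed anew, all share this pattern of bonds between the same elements. For the class it counts which bonds change and which of them share an atom, nothing else in the molecules; no member has more than 10 non-hydrogen atoms.

What are the two molecules? `[NH:9]=[CH2:5]` is methanimine: C5 carries two hydrogens, N9 carries one, and a double bond joins them. `N[C:3](=O)[OH:6]` is carbamic acid: C3 is a carbonyl carbon that bears an amino group and the hydroxyl oxygen O6, and O6 carries one hydrogen.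

Which labelled atoms take part in each change? The nitrogen of the imine attacks the carbonyl carbon of the acid, and N9-C3 forms. The hydroxyl oxygen passes from C3 to the imine carbon: C3-O6 breaks and C5-O6 forms. C5-N9 drops to a single bond.

What ring do the reacting atoms make? At the saddle point they form a ring of four atoms, with C3, N9, C5 and O6 in that order round it.

What is new in the product? In `N[C:3](=O)[NH:9][CH2:5][OH:6]`, C3 is the carbonyl carbon of a urea, bearing N9 where O6 stood. C5 is a hydroxymethyl carbon, bearing O6 and N9.

On geometries from B3LYP-D3(BJ)/def2-SVP throughout: electronic energies in the gas phase, with barriers from the separated molecules.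

This step's barrier reads 54.3 kcal/mol at B3LYP/def2-SVP and 50.3 kcal/mol at B3LYP-D3(BJ)/def2-SVP, a move by -4.0 kcal/mol. Its class, 70 steps computed alike, has a median of -5.7 kcal/mol for that change, with eight of ten from -7.2 kcal/mol to -4.4 kcal/mol: this step lies over the upper end of that span. The barrier at B3LYP-D3(BJ)/def2-SVP of a next step computed alike is estimated by its barrier at B3LYP/def2-SVP with the class's median added, give or take 1.5 kcal/mol: eight of ten or more of the counted steps lay inside. With nothing added this step's barrier at B3LYP/def2-SVP lies 4.0 kcal/mol from the one at B3LYP-D3(BJ)/def2-SVP; the class's median brings it to 48.6 kcal/mol, which is 1.7 kcal/mol off: outside the allowance. This step is one of the 70 steps counted.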